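Start with what hangs on the reacting carbons. In the ylide `C/[N+:9]([CH2-:3])=[CH:4]\C#N` the nitrogen N9 carries a methyl group and a formal positive charge. On one side of it sits C3, a bare methylene end drawn with the negative charge; on the other side sits C4, which bears a cyano group. In the alkene `C/[CH:7]=[CH:1]/C=O` C7 carries a methyl group and C1 carries the aldehyde group. The product `C[N:9]1[CH2:3][C@@H:7](C)[C@H:1](C=O)[C@H:4]1C#N` is a five-membered ring with one nitrogen in it.

To get there, C4-C1 forms and C3-C7 forms, both in the same step. C1-C7 drops to a single bond, and so does N9-C4. The cyano-bearing carbon thus ends up next to the aldehyde-bearing carbon, and the methylene joins the methyl-bearing carbon. The transition state located for this pairing is the exo one, with the enal s-cis.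

How high is the climb to that saddle point? And from where is it counted, given that two molecules have to meet before anything happens? A convention comes before any figure: what follows is electronic energy at ωB97M-V/def2-TZVP on geometries from B3LYP-D3(BJ)/def2-SVP in the gas phase wherever nothing else is named, with each barrier counted from the separated molecules.

On that footing the saddle point shows a -1.8 kcal/mol barrier in electronic energy above the separated molecules at ωB97M-V/def2-TZVP//B3LYP-D3(BJ)/def2-SVP in the gas phase. What does the climb look like from the complex that the two partners form on meeting? From that starting point the same saddle point stands as a 4.9 kcal/mol barrier in electronic energy above the complex of the two partners at ωB97M-V/def2-TZVP//B3LYP-D3(BJ)/def2-SVP in the gas phase.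

How far apart do the two zeros lie at the level that supplied the geometries? There, counted from the complex of the two partners the barrier in electronic energy at B3LYP-D3(BJ)/def2-SVP in the gas phase is 8.8 kcal/mol higher than counted from the separated molecules. One caution: in a basis of this size each partner borrows the other's basis functions once the two are close, which lowers the complex and the transition state by a few kcal/mol against the separated molecules (basis-set superposition).

Next comes the question of what other levels make of the same geometries. Set side by side, keeping the structures of the saddle point and of the minima on both sides as B3LYP-D3(BJ)/def2-SVP gave them, the barrier in electronic energy above the separated molecules in the gas phase is -6.5 kcal/mol at B3LYP-D3(BJ)/def2-SVP, -2.7 kcal/mol at B3LYP-D3(BJ)/def2-TZVP, -7.1 kcal/mol at PBE0-D3(BJ)/def2-SVP, -4.1 kcal/mol at PBE0-D3(BJ)/def2-TZVP and -1.8 kcal/mol at ωB97M-V/def2-TZVP. Each can be held against the geometry's own level. With the functional kept, in electronic energy in the gas phase, the change from B3LYP-D3(BJ)/def2-SVP to B3LYP-D3(BJ)/def2-TZVP//B3LYP-D3(BJ)/def2-SVP raises the barrier, counted from the separated molecules, by 3.8 kcal/mol. With the basis kept, in electronic energy in the gas phase, the change from B3LYP-D3(BJ)/def2-SVP to PBE0-D3(BJ)/def2-SVP//B3LYP-D3(BJ)/def2-SVP moves the barrier, counted from the separated molecules, by 0.6 kcal/mol, which counts as about the same. With both exchanged, in electronic energy in the gas phase, the change from B3LYP-D3(BJ)/def2-SVP to PBE0-D3(BJ)/def2-TZVP//B3LYP-D3(BJ)/def2-SVP raises the barrier, counted from the separated molecules, by 2.4 kcal/mol.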